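`[N-:7]=[N+:4]=[O:2].CC(=O)O[C:3]1=[CH:5]CCC1`

The ring in which the bonds change holds five atoms at the saddle point: O2, N4, N7, C5 and C3. Where do these atoms come from? Here is the step as drawn: `[N-:7]=[N+:4]=[O:2].CC(=O)O[C:3]1=[CH:5]CCC1>>CC(=O)O[C@:3]12CCC[C@H:5]1[N:7]=[N:4][O:2]2`.

Three of them belong to the chain `[N-:7]=[N+:4]=[O:2]`: N7 stands at one end with a formal negative charge, N4 stands in the middle with a formal positive charge, and O2 stands at the other end. The remaining two belong to `CC(=O)O[C:3]1=[CH:5]CCC1`, where C3 and C5 are joined by a double bond. C3 carries the acetate group through its oxygen, and C5 carries a hydrogen. Three methylene groups link C5 back to C3 and complete a carbon ring of five atoms.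

What has to happen on the way to the product? Look at the two ends of the chain, because each of them must find a carbon. O2-C3 forms and N7-C5 forms. Which end goes to which carbon? You can read that off the product, `CC(=O)O[C@:3]12CCC[C@H:5]1[N:7]=[N:4][O:2]2`: O2 sits on C3, the carbon with the acetate group, and N7 sits on C5, the carbon with the hydrogen. C3 now bears two oxygen atoms, O2 and the acetate oxygen.

And the bonds that were already there? O2-N4 drops to a single bond, and C3-C5 drops to a single bond. N7 and N4 are joined by a double bond in both drawings, and the formal charges of the chain are gone in the product. Does any bond break? None does: every atom of the chain stays attached to its neighbour. You end up with two rings of five atoms sharing C3 and C5, the carbon ring you started with and a second one running through O2, N4 and N7.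

How high is the saddle point of this step? Each number in a solvent rests on single points at the gas-phase geometries, in electronic energy at B3LYP-D3(BJ)/def2-SVP, and is set against the gas phase; the barrier is counted from the complex of the two partners; up to 0.5 kcal/mol counts as about the same. The calculation finds a barrier of 26.2 kcal/mol in the gas phase for this step. The conductor-like model lowers the barrier by 1.5 kcal/mol in acetonitrile and lowers it by 0.8 kcal/mol in toluene. SMD lowers the barrier by 2.2 kcal/mol in acetonitrile and lowers it by 1.0 kcal/mol in toluene. Between the conductor-like model and SMD the barrier differs most for acetonitrile: by 0.7 kcal/mol, SMD's being the lower. The charges are IAO charges. The labelled atoms are O2, N4 and N7 of the three-atom chain and C3 and C5 of the carbon double bond, and at them O2-C3 forms, N7-C5 forms, O2-N4 drops to a single bond and C3-C5 drops to a single bond. Signs aside, the labelled atoms bear 0.15 e less charge at the transition state than at the reactant end of the path. Of every 100 steps computed alike whose labelled atoms bear over 0.10 e less charge, signs aside, at the transition state, acetonitrile in the conductor-like model lowers the barrier in 31, leaves it about the same in 36 and raises it in 33: this step is one of the 31 with the lower barrier; in SMD acetonitrile lowers this step's barrier.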